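`C[SiH:8](C)[C@H:6]1[CH:1]=[CH:4][CH:5]=[C:7]1c1ccccc1`

Si8-C1 is the bond to be made and Si8-C6 the bond to be broken in the reaction `C[SiH:8](C)[C@H:6]1[CH:1]=[CH:4][CH:5]=[C:7]1c1ccccc1>>C[SiH:8](C)[C@@H:1]1[CH:6]=[C:7](c2ccccc2)[CH:5]=[CH:4]1`. As drawn, from left to right, this step is a [1,5]-sigmatropic shift of a silyl group around a cyclopentadiene ring. The reactant is a cyclopentadiene with a five-membered carbon ring. Read round that ring, the atoms run C6, C1, C4, C5, C7, and C7 is bonded back to C6. C6 is the one saturated ring atom, and it bears one hydrogen and the silyl group. The two ring double bonds are C1-C4 and C5-C7, linked through the single bond C4-C5. C1, C4 and C5 each carry one hydrogen. C7 carries the phenyl group and no hydrogen, and it is directly bonded to C6, so the silyl-bearing carbon and the phenyl-bearing carbon are neighbours in the reactant. Si8 carries two methyl groups and one hydrogen besides its bond to ring carbon C6, and all three stay on silicon in the product. C1, the atom that receives silicon, is directly bonded to C6 and carries no substituent other than its hydrogen. Four ring bonds change their drawn order in the same step: C6-C7 rises to a double bond, C4-C5 rises to a double bond, C1-C4 drops to a single bond, and C5-C7 drops to a single bond. In the product `C[SiH:8](C)[C@H:1]1[CH:4]=[CH:5][C:7](c2ccccc2)=[CH:6]1`, C1 is the saturated ring carbon, bearing one hydrogen and the silyl group, and C6 keeps its hydrogen as a member of the new double bond to C7, the carbon with the phenyl group. Gas phase, electronic energies, barriers from the reactant at its lowest located minimum; the geometries come from B3LYP-D3(BJ)/def2-SVP. 15.1 kcal/mol at B3LYP-D3(BJ)/def2-SVP, 14.9 kcal/mol at B3LYP-D3(BJ)/def2-TZVP: this step's barrier moves by -0.2 kcal/mol between the two. For that change the class's median is -0.1 kcal/mol over 212 steps computed alike; eight of ten lie between -0.5 kcal/mol and +0.3 kcal/mol; this step lies inside that span. Between B3LYP-D3(BJ)/def2-SVP and B3LYP-D3(BJ)/def2-TZVP the class's median move is small, -0.1 kcal/mol: on a next step of this class computed alike it is the allowance that counts: 0.4 kcal/mol around the barrier at B3LYP-D3(BJ)/def2-SVP with the median added, as in eight of ten or more of these steps. This step's own sum, 15.0 kcal/mol, misses its barrier at B3LYP-D3(BJ)/def2-TZVP by 0.1 kcal/mol: within the allowance.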